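`O[CH:9]=[O:1].C[C:2](C)=[CH2:8]`

The four atoms C2, C8, O1 and C9 make up the ring of reacting atoms at the saddle point of the step `O[CH:9]=[O:1].C[C:2](C)=[CH2:8]>>C[C:2]1(C)[C@H:9](O)[O:1][CH2:8]1`. The steps of one class all share one pattern of changing bonds between the same elements; in this step a carbon-carbon bond forms, a carbon-oxygen bond forms, a carbon-carbon double bond becomes a single bond and a carbon-oxygen double bond becomes a single bond; the members are steps that start from two molecules, taken from a public data set and computed anew. The class takes in which changing bonds share an atom and leaves out all else in a structure; in size the members go up to 10 non-hydrogen atoms. One reactant is formic acid, `O[CH:9]=[O:1]`, whose single carbon, C9, bears one hydrogen and a hydroxyl group and is double-bonded to the carbonyl oxygen O1. The other reactant is isobutene, `C[C:2](C)=[CH2:8]`, an alkene whose double bond joins C2, which bears two methyl groups, to C8, a methylene end with two hydrogens. Neither molecule carries a formal charge. C2-C9 forms between the carbon of the acid and the alkene carbon that bears the methyl groups. C8-O1 forms between the methylene end and the carbonyl oxygen. In the same step C2-C8 drops to a single bond, and C9-O1 drops to a single bond. The product, `C[C:2]1(C)[CH2:8][O:1][C@H:9]1O`, holds a new four-membered ring of three carbons and one oxygen, with O1 as the ring oxygen. C9 now bears a hydrogen and the hydroxyl group, stands between O1 and C2, and is drawn as a stereocentre; C2 is a quaternary carbon with its two methyl groups; C8 is a ring methylene group between C2 and O1. Measured from the separated molecules, the two barriers share one level, B3LYP-D3(BJ)/def2-SVP, which also gave geometries and harmonic frequencies; each gas counts as ideal, 1 atm, 298.15 K; in this class two molecules meet at the saddle point. Zero-point energy, thermal enthalpy and entropy all change on the way up; the first two changes, and minus the temperature times the third, make the electronic barrier a free energy of activation. This step has an electronic barrier of 59.1 kcal/mol; in free energy it stands at 71.9 kcal/mol: a correction of +12.8 kcal/mol. Two molecules become one unit at the saddle point, so free motion turns into vibration: the entropy term alone comes to +12.7 kcal/mol. +13.7 kcal/mol is the median correction over 181 of the class's steps, and +12.1 kcal/mol to +15.3 kcal/mol holds four in five of them; the step told here lies inside that range. An estimate for a further step of the class: its electronic barrier and 13.7 kcal/mol on top, give or take 1.6 kcal/mol; at least four counted steps in five bear that out. 59.1 kcal/mol plus 13.7 kcal/mol makes 72.8 kcal/mol; computed: 71.9 kcal/mol; the gap, 0.9 kcal/mol, lies inside the margin.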